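`CC(=O)O[C@H:6]1[CH2:4][N:5]1[N:2]=O`

Two bonds have to break here, C6-N5 and C4-N5, and you can read both straight off the step as drawn, `CC(=O)O[C@H:6]1[CH2:4][N:5]1[N:2]=O>>CC(=O)O[CH:6]=[CH2:4].O=[N+:2]=[N-:5]`. What do you see on the left? A ring of three atoms, with a nitroso group on its nitrogen and an ester oxygen on one of its carbons. Which atoms are they? N5 is the ring nitrogen, and it carries N2; C6 is the ring carbon bearing the ester oxygen, and C4 is the ring methylene. And on the right? C6-C4 rises to a double bond. N5-N2 rises to a double bond as well, and N5 leaves with N2 and the oxygen as one small molecule. The step drawn here, read from left to right, is a cheletropic loss of nitrous oxide from an N-nitrosoaziridine.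

So what is left to ask? How high is the saddle point between these two ends? When somebody quotes you the barrier, from where are they counting? Does the height move when you change the level of theory? And does the medium around the molecule matter?

Let us settle the terms before any number. Here is the convention: unless something else is named, an energy here is an electronic energy at ωB97M-V/def2-TZVP on geometries from B3LYP-D3(BJ)/def2-SVP in the gas phase, and a barrier is counted from the reactant at its lowest located minimum. For our molecule, the calculation arrives at a barrier in electronic energy above the reactant at its lowest located minimum at ωB97M-V/def2-TZVP//B3LYP-D3(BJ)/def2-SVP in the gas phase that comes to 23.8 kcal/mol.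

From where else can you count? The path has a reactant end of its own, and that starting point yields a barrier in electronic energy above the minimum at the reactant end of the path at ωB97M-V/def2-TZVP//B3LYP-D3(BJ)/def2-SVP in the gas phase that comes to 23.8 kcal/mol.

Now the level of theory: what does each one give? On the geometries optimised at B3LYP-D3(BJ)/def2-SVP, the saddle point's and those of the minima on both sides, the barrier in electronic energy above the reactant at its lowest located minimum in the gas phase comes to 19.8 kcal/mol at B3LYP-D3(BJ)/def2-SVP, 25.1 kcal/mol at M06-2X/def2-TZVP, 24.6 kcal/mol at PBE0-D3(BJ)/def2-SVP, 23.6 kcal/mol at ωB97X-D/def2-TZVP and 23.8 kcal/mol at ωB97M-V/def2-TZVP. Next, set three of these levels against the one that made the geometries. Going from B3LYP-D3(BJ)/def2-SVP to M06-2X/def2-TZVP//B3LYP-D3(BJ)/def2-SVP, in electronic energy in the gas phase, raises the barrier, counted from the reactant at its lowest located minimum, by 5.3 kcal/mol. Likewise, going from B3LYP-D3(BJ)/def2-SVP to PBE0-D3(BJ)/def2-SVP//B3LYP-D3(BJ)/def2-SVP, in electronic energy in the gas phase, raises the barrier, counted from the reactant at its lowest located minimum, by 4.8 kcal/mol. And going from B3LYP-D3(BJ)/def2-SVP to ωB97X-D/def2-TZVP//B3LYP-D3(BJ)/def2-SVP, in electronic energy in the gas phase, raises the barrier, counted from the reactant at its lowest located minimum, by 3.8 kcal/mol.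

One setting remains, the medium. What does a continuum around the molecule do to the barrier? Two solvents appear here, each in two models. Going from the gas phase to a conductor-like polarizable continuum model of acetonitrile at B3LYP-D3(BJ)/def2-SVP, in electronic energy, lowers the barrier, counted from the reactant at its lowest located minimum, by 3.1 kcal/mol, and going from the gas phase to the SMD (solvation model based on density) continuum model of acetonitrile at B3LYP-D3(BJ)/def2-SVP, in electronic energy, lowers the barrier, counted from the reactant at its lowest located minimum, by 2.4 kcal/mol. Going from the gas phase to a conductor-like polarizable continuum model of toluene at B3LYP-D3(BJ)/def2-SVP, in electronic energy, lowers the barrier, counted from the reactant at its lowest located minimum, by 1.6 kcal/mol, and going from the gas phase to the SMD (solvation model based on density) continuum model of toluene at B3LYP-D3(BJ)/def2-SVP, in electronic energy, moves the barrier, counted from the reactant at its lowest located minimum, by 0.5 kcal/mol, which counts as about the same.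

Where does the step lead? The step has a -29.7 kcal/mol reaction energy in electronic energy between the minima at the two ends of the path at B3LYP-D3(BJ)/def2-SVP in the gas phase. The path shows a -25.7 kcal/mol reaction energy in electronic energy between the minima at the two ends of the path at ωB97M-V/def2-TZVP//B3LYP-D3(BJ)/def2-SVP in the gas phase.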